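I start with what is drawn. The diene `[CH2:2]=[CH:5]/[CH:3]=[CH:9]/[N+](=O)[O-]` has a nitro group on C9, one of its two ends. Its other end, C2, is a methylene end. The alkene `[CH2:4]=[CH:8]C(N)=O` has a carbamoyl group on C8, and C4 is a methylene end. The alkene `[CH2:4]=[CH:8]C=O` puts a formyl group on that same C8. That is the one change.

The labelled step for the carbamoyl member is `O=[N+]([O-])/[CH:9]=[CH:3]/[CH:5]=[CH2:2].NC(=O)[CH:8]=[CH2:4]>>NC(=O)[C@@H:8]1[C@@H:9]([N+](=O)[O-])[CH:3]=[CH:5][CH2:2][CH2:4]1`. I go through the bonds. C2-C4 forms. C9-C8 forms. C5-C3 rises to a double bond. C2-C5, C3-C9 and C4-C8 each drop to a single bond. A ring of six atoms closes in the product. The changed group sits on C8, an atom that gains a bond. The nitro group and the changed group stand on the two ends of C9-C8.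

What would one expect from the structures alone? The forecaster reasoned that the nitro group would drain the diene and pull its empty orbital down. It reasoned that the useful flow of electrons would run from the filled orbital of the alkene into that empty orbital. The forecaster judged that the formyl group would pull hard on its alkene with no internal donor to offset it. It argued that the nitrogen lone pair of the carbamoyl group would feed the carbonyl and weaken its pull. The forecaster expected the carbamoyl member to have the lower barrier, and it guessed a size for the gap.

Unless something else is named, an energy here is an electronic energy at ωB97M-V/def2-TZVP on geometries from B3LYP-D3(BJ)/def2-SVP in the gas phase, and a barrier is counted from the separated molecules. The members are compared by their exo transition states, and the endo ones are left out. Now the barriers. The blind forecast that the carbamoyl member would have the lower barrier holds: the barrier in electronic energy above the separated molecules at ωB97M-V/def2-TZVP//B3LYP-D3(BJ)/def2-SVP in the gas phase for the carbamoyl member, 15.2 kcal/mol, is lower than that for the formyl member, 17.4 kcal/mol. For the size of the gap, the blind forecast of 1.5 kcal/mol for the gap by which the carbamoyl member would lie below the other, both barriers taken in electronic energy above the separated molecules at ωB97M-V/def2-TZVP//B3LYP-D3(BJ)/def2-SVP in the gas phase, came out 0.7 kcal/mol too small, which counts as a hit. Set side by side in the calculation, the barrier in electronic energy above the separated molecules at ωB97M-V/def2-TZVP//B3LYP-D3(BJ)/def2-SVP in the gas phase of the carbamoyl member lies 2.2 kcal/mol below that of the formyl member.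

Now I look inside each transition state. By bond order is meant the Wiberg bond order in the IAO basis, by charge the IAO charge, at B3LYP-D3(BJ)/def2-SVP. The group stands on C8. The next bond to ask about is C9-C8.

I take the formyl member. C9-C8 at the transition state of the formyl member, 2.50 Å, is longer than C2-C4, 2.08 Å. At the transition state of the formyl member, C9-C8 is less advanced than C2-C4.

Now the carbamoyl member. C2-C4 at the transition state of the carbamoyl member, 2.08 Å, is shorter than C9-C8, 2.47 Å. At the transition state of the carbamoyl member, C9-C8 is less advanced than C2-C4.

I set the pair against each other, distances and charges alike. The two members are about the same in the C2-C4 distance, the C9-C8 distance, the charge on C2, the charge on C9, the charge on C4 and the charge on C8, all at the transition state. How far along the path do they stand? The transition state is early in both members.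

Where does the step end? In the calculation, the reaction energy in electronic energy between the separate, relaxed molecules of the two sides at ωB97M-V/def2-TZVP//B3LYP-D3(BJ)/def2-SVP in the gas phase for the formyl member, -46.3 kcal/mol, is higher than that for the carbamoyl member, -49.6 kcal/mol.

How much hangs on the method? The barrier in electronic energy above the separated molecules at B3LYP-D3(BJ)/def2-SVP in the gas phase for the carbamoyl member, 6.7 kcal/mol, is lower than that for the formyl member, 9.9 kcal/mol.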